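Which bonds have to be made, and which have to change, in `O=C1CC[N+:9](=[CH2:4])[N-:8]1.C/[CH:7]=[N:3]/C>>C[C@H:7]1[CH2:4][N:9]2CCC(=O)[N:8]2[N:3]1C`? Two bonds form: C4-C7 and N8-N3. C4-N9 is drawn double in `[CH2:4]=[N+:9]1CCC(=O)[N-:8]1` and drops to a single bond; C7-N3 is drawn double in `C/[CH:7]=[N:3]/C` and drops to a single bond. C4 is the methylene carbon on the positively charged N9, and N8 carries the negative charge, next to the carbonyl carbon. C7 and N3 each bear a methyl group. The two partners end as one molecule, `C[C@H]1CN2CCC(=O)N2N1C`. As drawn, from left to right, this step is a 1,3-dipolar cycloaddition of an azomethine imine to an imine. This way round is computed here as a rival to the other one; whether partners of these two kinds take it in an experiment is not said here.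

What has to be known next? How high is the barrier, and high above what? Does the figure stay put when the starting point changes, and when the method changes?

A barrier needs its terms fixed. Here, energies are given in electronic energy at ωB97M-V/def2-TZVP//B3LYP-D3(BJ)/def2-SVP in the gas phase, unless something else is named, and a barrier is counted from the separated molecules. For the saddle point, of exo shape, the calculation finds a 25.2 kcal/mol barrier in electronic energy above the separated molecules at ωB97M-V/def2-TZVP//B3LYP-D3(BJ)/def2-SVP in the gas phase.

Where else can the count start? The two partners also form a complex, a minimum of its own. The same saddle point carries a 33.8 kcal/mol barrier in electronic energy above the complex of the two partners at ωB97M-V/def2-TZVP//B3LYP-D3(BJ)/def2-SVP in the gas phase. How far apart do the two starting points lie at the level that produced the geometries? Counted from the complex of the two partners the barrier in electronic energy at B3LYP-D3(BJ)/def2-SVP in the gas phase is 11.1 kcal/mol higher than counted from the separated molecules. One caution: in a basis of this size each partner borrows the other's basis functions once the two are close, which lowers the complex and the transition state by a few kcal/mol against the separated molecules (basis-set superposition).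

Now the method. Is the figure a property of the saddle point, or of the method applied to it? The structures stay fixed from here on, and only the energy evaluation changes. Side by side, keeping the structures of the saddle point and of the minima on both sides as B3LYP-D3(BJ)/def2-SVP gave them, the barrier in electronic energy above the separated molecules in the gas phase is 18.7 kcal/mol at B3LYP-D3(BJ)/def2-SVP, 24.0 kcal/mol at B3LYP-D3(BJ)/def2-TZVP, 23.8 kcal/mol at M06-2X/6-311+G(d,p) and 25.2 kcal/mol at ωB97M-V/def2-TZVP. What does each switch amount to, taken against the geometry's own level? Going from B3LYP-D3(BJ)/def2-SVP to B3LYP-D3(BJ)/def2-TZVP//B3LYP-D3(BJ)/def2-SVP, in electronic energy in the gas phase, raises the barrier, counted from the separated molecules, by 5.3 kcal/mol. For the other method, going from B3LYP-D3(BJ)/def2-SVP to M06-2X/6-311+G(d,p)//B3LYP-D3(BJ)/def2-SVP, in electronic energy in the gas phase, raises the barrier, counted from the separated molecules, by 5.1 kcal/mol.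

One question is left: what lies at the product end of the path? The step shows a 1.3 kcal/mol reaction energy in electronic energy between the minima at the two ends of the path at B3LYP-D3(BJ)/def2-SVP in the gas phase. The calculation returns a -2.4 kcal/mol reaction energy in electronic energy between the minima at the two ends of the path at ωB97M-V/def2-TZVP//B3LYP-D3(BJ)/def2-SVP in the gas phase.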